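`C[Si](C)(C)C/C=[C:1]1/[CH2:9][C:5](=O)[O:7]1`

The reactant holds a four-membered lactone ring. C1 bears O7, C9 and, by a double bond outside the ring, a carbon that carries the trimethylsilylmethyl group. C5 is the carbonyl carbon of the lactone, bonded to O7 and to the methylene carbon C9. The step as drawn is `C[Si](C)(C)C/C=[C:1]1/[CH2:9][C:5](=O)[O:7]1>>C[Si](C)(C)CC=[C:1]=[O:7].O=[C:5]=[CH2:9]`. As drawn, from left to right, this step is a [2+2] cycloreversion of a 4-alkylidene beta-lactone to two ketenes. C9-C1 and C5-O7 break. C9-C5 rises to a double bond in the ketene on the right, and O7-C1 rises to a double bond in the silylated ketene.

The forecaster judged C5-O7 the weakest link of the ring and expected it to lengthen ahead of C9-C1. The forecaster reasoned that O7 would become the oxygen of a ketene on C1 while C5 would take on acylium-like character. The forecaster thought that breaking C9-C1 first would put charge on a methylene carbon next to the carbonyl, and it judged that less favourable. The forecaster expected one concerted stage with a single transition state, since a discrete zwitterion would not be a stable minimum. The forecaster reasoned that the step should be strongly endothermic because two strong sigma bonds would be traded for two weaker pi bonds. The forecaster concluded that the transition state would be late, with the products nearly formed. The forecaster also guessed a height for the barrier from these structures.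

For the changes in bonding that come next, the bond orders are of Wiberg's kind, in the IAO basis and the charges are IAO charges. Throughout, barriers are counted from the minimum at the reactant end of the path; unless something else is named they are given in electronic energy, in the gas phase, at B3LYP-D3(BJ)/def2-SVP.

The atoms to watch are C5 and O7: at 25% of the stretch of the path in which the bonds change the electronic energy at B3LYP-D3(BJ)/def2-SVP in the gas phase is 38.7 kcal/mol above the minimum at the reactant end of the path, with C9-C1 at 1.53 Å (bond order 0.92), C5-O7 at 1.89 Å (0.53). Do the two breaking bonds change together or one after the other? The blind forecast that C5-O7 would change before C9-C1 along the path holds: along the path C5-O7 changes before C9-C1. C5-O7 is half changed at 27% of the stretch of the path in which the bonds change, and C9-C1 is half changed at 72% of that stretch. Where on this stretch does the transition state lie? The transition state comes at 50% of that stretch. The blind forecast that the transition state would be late does not hold: the two breaking bonds have made 53% of their change in bond order at the transition state, on average: by that measure (under 40% early, over 60% late) it is central; where it lies on the way, in per cent of the stretch, is another measure. On the shape of the profile, the blind forecast that the path would run in one stage holds: the path runs in one stage.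

How high is the transition state? The calculation gives a 51.4 kcal/mol barrier in electronic energy above the minimum at the reactant end of the path at ωB97M-V/def2-TZVP//B3LYP-D3(BJ)/def2-SVP in the gas phase, and for the optimised path itself a 48.8 kcal/mol barrier in electronic energy above the minimum at the reactant end of the path at B3LYP-D3(BJ)/def2-SVP in the gas phase. The blind forecast of 46.0 kcal/mol for the barrier in electronic energy above the minimum at the reactant end of the path at B3LYP-D3(BJ)/def2-SVP in the gas phase was 2.8 kcal/mol too low.

The bond to look at now is C9-C1: at 98% of the stretch of the path in which the bonds change the electronic energy at B3LYP-D3(BJ)/def2-SVP in the gas phase is 36.9 kcal/mol above the minimum at the reactant end of the path, with C9-C1 at 2.43 Å (bond order 0.10), C5-O7 at 2.96 Å (0.02). At 98% of that stretch the path is not yet at its end: the energy there lies 11.2 kcal/mol above the minimum at the product end of the path. For the whole step the calculation finds a 25.7 kcal/mol reaction energy in electronic energy between the minima at the two ends of the path at B3LYP-D3(BJ)/def2-SVP in the gas phase.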